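Six atoms form the ring in which the bonds change at the saddle point of `N#C[C:1]1=[CH:8][CH:7]=[CH:9]CC1.CN(C)C(=O)[C:4]#[CH:2]>>CN(C)C(=O)[C:4]1=[CH:2][C@:1]2(C#N)CC[C@H:9]1[CH:7]=[CH:8]2`: C1, C8, C7 and C9 from the carbocycle, C4 and C2 from the alkyne. In the carbocycle, C1 carries the cyano group and is double-bonded to C8. A single bond joins C8 to C7, and C7 is double-bonded to C9. Two methylene groups link C9 to C1, which closes a six-membered ring. The alkyne carries the dimethylamide group on C4, and its other end, C2, bears a hydrogen. Between the two molecules, two bonds form: C1-C2 and C9-C4. In the drawn product, C8-C7 rises to a double bond, while C1-C8 and C7-C9 each drop to a single bond. C2-C4 passes from a triple bond to a double bond. C1 and C9 are now bridgeheads, joined by three bridges: C2 and C4, C8 and C7, and the two methylene carbons. As drawn, from left to right, this step is a Diels-Alder reaction with an alkyne as the dienophile. Turning an acyl group about its bond to the alkyne carbon can give more than one saddle point, and only one of them is given here, so its barrier is not shown to be the lowest; a check of eight reactions of amide, aldehyde, trifluoromethyl ketone and diester alkynes (b3lyp-d3bj with def2-svp, up to five starts each) found two to four, the two lowest about the same in height on six, close on two.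

The saddle point and the minima on both sides were optimised at B3LYP-D3(BJ)/def2-SVP, and each further level here is a single point on those structures. How high is the barrier, what separates the two sides in energy, and how far do these numbers differ from level to level? Throughout, unless something else is named, an energy here is an electronic energy at B3LYP-D3(BJ)/def2-SVP in the gas phase and a barrier is counted from the separated molecules. For the step itself, the calculation gives a barrier of 12.3 kcal/mol above the separated molecules, in electronic energy at B3LYP-D3(BJ)/def2-SVP in the gas phase. Between the two sides stands a reaction energy of -48.9 kcal/mol between the separate, relaxed molecules of the two sides, in electronic energy at B3LYP-D3(BJ)/def2-SVP in the gas phase.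

Next in line is B3LYP/def2-SVP, which uses the same basis set. On these structures, this single point yields a barrier of 23.5 kcal/mol above the separated molecules, in electronic energy at B3LYP/def2-SVP//B3LYP-D3(BJ)/def2-SVP in the gas phase. For the overall change it yields a reaction energy of -38.8 kcal/mol between the separate, relaxed molecules of the two sides, in electronic energy at B3LYP/def2-SVP//B3LYP-D3(BJ)/def2-SVP in the gas phase. From B3LYP-D3(BJ)/def2-SVP to B3LYP/def2-SVP//B3LYP-D3(BJ)/def2-SVP the barrier, counted from the separated molecules, rises by 11.2 kcal/mol; both barriers are in electronic energy in the gas phase.

What does ωB97X-D/def2-SVP, again on the same basis set, give for the step? The computed value is a barrier of 17.0 kcal/mol above the separated molecules, in electronic energy at ωB97X-D/def2-SVP//B3LYP-D3(BJ)/def2-SVP in the gas phase, and the overall change comes out as a reaction energy of -55.3 kcal/mol between the separate, relaxed molecules of the two sides, in electronic energy at ωB97X-D/def2-SVP//B3LYP-D3(BJ)/def2-SVP in the gas phase. From B3LYP-D3(BJ)/def2-SVP to ωB97X-D/def2-SVP//B3LYP-D3(BJ)/def2-SVP the barrier, counted from the separated molecules, rises by 4.7 kcal/mol; both barriers are in electronic energy in the gas phase.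

Two levels remain, and these two share a basis set that differs from the one used so far. The single point at M06-2X/def2-TZVP comes to a barrier of 18.1 kcal/mol above the separated molecules, in electronic energy at M06-2X/def2-TZVP//B3LYP-D3(BJ)/def2-SVP in the gas phase. Its counterpart for the overall change is a reaction energy of -46.6 kcal/mol between the separate, relaxed molecules of the two sides, in electronic energy at M06-2X/def2-TZVP//B3LYP-D3(BJ)/def2-SVP in the gas phase. From B3LYP-D3(BJ)/def2-SVP to M06-2X/def2-TZVP//B3LYP-D3(BJ)/def2-SVP the barrier, counted from the separated molecules, rises by 5.8 kcal/mol; both barriers are in electronic energy in the gas phase. The last single point, at PBE0-D3(BJ)/def2-TZVP, comes to a barrier of 13.2 kcal/mol above the separated molecules, in electronic energy at PBE0-D3(BJ)/def2-TZVP//B3LYP-D3(BJ)/def2-SVP in the gas phase. For the overall change, the calculation arrives at a reaction energy of -53.2 kcal/mol between the separate, relaxed molecules of the two sides, in electronic energy at PBE0-D3(BJ)/def2-TZVP//B3LYP-D3(BJ)/def2-SVP in the gas phase. From B3LYP-D3(BJ)/def2-SVP to PBE0-D3(BJ)/def2-TZVP//B3LYP-D3(BJ)/def2-SVP the barrier, counted from the separated molecules, moves by 0.9 kcal/mol: the two values count as about the same; both barriers are in electronic energy in the gas phase.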